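Here is the complex you asked about, with the form it reaches: `[Pd+:5]([c:2]1c(N2CCN(C(c3ccccc3-n3nccn3)=O)[C@@H](CC2)C)nc(nc1)C)(<-[P:1](C(C)C)(C(C)C)C(C)C)<-[OH:4][B-:3]([c:6]1ccc(F)cc1)(O)O>>[Pd:5]([c:6]1ccc(cc1)F)([c:2]1c(N2CCN([C@H](C)CC2)C(c2ccccc2-n2nccn2)=O)nc(nc1)C)(<-[OH:4][B:3](O)O)<-[P:1](C(C)C)(C(C)C)C(C)C`

Start at the far end, at the triazole ring, which hangs by a nitrogen from a benzene ring. Next door on that benzene ring sits a carbonyl carbon, and its amide nitrogen belongs to a diazepane ring with a methyl group on the adjacent stereocentre. The other diazepane nitrogen leads to a pyrimidine ring with its own methyl group, and the neighbouring ring carbon, C2, is bonded to Pd5. That ends the walk at the metal. Pd5 carries triisopropylphosphine through P1. The last site on Pd5 holds O4, a hydroxyl oxygen that gives its electrons to the metal while staying bonded to B3. Boron B3 also carries further hydroxyl groups and, through C6, a fluorophenyl ring, and that ring is the group on the move. What happens here is an aryl transfer from boron to palladium (a transmetalation). Which bonds change? Pd5-C6 forms and C6-B3 breaks. OrbMol v2 (a neural network potential) yielded structures and energies. What does the drawing hide at the start? C6 already touches Pd5 at the start, though the drawing shows no bond between the two. Pd5-C6 moves from 2.37 Å through 2.15 Å in the transition structure to 2.04 Å. Before the step C6-B3 is 1.65 Å, at the saddle point 2.05 Å. What happens to the link between boron and O4 as the ring leaves? At the transition state B3-O4 is 1.46 Å; it is 1.55 Å before the step and 1.40 Å after the step. Does O4 stay on the metal? Before the step Pd5-O4 is 2.12 Å, at the saddle point 2.15 Å. Does the pyrimidine ring feel any of this at Pd5? Pd5-C2 moves from 2.00 Å before the step to 2.01 Å at the transition state and to 2.00 Å after the step. Where does each group stand around the metal? At the transition state C6 stands opposite P1, and O4 opposite C2. The angle P1-Pd5-C6 is 177° in the transition state and 174° after the step. Before the step the angle C6-Pd5-O4 is 66°, at the saddle point 81°, after the step 87°. The potential mimics ωB97M-V/def2-TZVPD. Now the energies. Counting starts at the starting form, with gas-phase electronic energy. The path to the new bond makes a climb of 13.9 kcal/mol to the saddle point. The barrier rests on one initial conformer. The end minus the start comes to 0.0 kcal/mol, and the two count as level. This is a single step of the cycle, from a complex taken as already formed.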